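The bond to be made in `Clc1cccc([C:6]#[N+:7][CH-:1][C:5](C2CC2)=[O:2])c1>>Clc1cccc(-[c:6]2[o:2][c:5](C3CC3)[cH:1][n:7]2)c1` is C6-O2, and no bond is drawn as broken. C5-O2 drops to a single bond, C6-N7 drops to a double bond, and C1-C5 rises to a double bond. On the left, N7 carries the positive formal charge and C1 the negative one. On the right, both charges are gone, and O2, C5, C1, N7 and C6 make up a five-membered ring. C6 bears the chlorophenyl ring on both sides, and C5 bears the cyclopropyl group. The step drawn here, read from left to right, is a ring closure of a C-acyl nitrile ylide to an oxazole.

At which level were the structures found? The saddle point and the minima on both sides were optimised at B3LYP-D3(BJ)/def2-SVP in the gas phase. Every other level here is a single point on those geometries. That leaves three open questions: how high is the barrier at each level, what is the reaction energy at each level, and how far does each barrier lie from the value at the geometry's own level?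

Now the first energy. Unless the sentence names something else, read every energy as electronic energy at B3LYP-D3(BJ)/def2-SVP in the gas phase and every barrier as measured from the reactant at its lowest located minimum. The climb from the reactant to the saddle point is a barrier that comes to 1.1 kcal/mol in electronic energy above the reactant at its lowest located minimum at B3LYP-D3(BJ)/def2-SVP in the gas phase.

What do the single points give for this climb? The first of them yields a barrier that comes to 1.2 kcal/mol in electronic energy above the reactant at its lowest located minimum at B3LYP/6-31G(d)//B3LYP-D3(BJ)/def2-SVP in the gas phase. The second gives a barrier that comes to 0.4 kcal/mol in electronic energy above the reactant at its lowest located minimum at B3LYP-D3(BJ)/6-31G(d)//B3LYP-D3(BJ)/def2-SVP in the gas phase. The third brings a barrier that comes to 2.0 kcal/mol in electronic energy above the reactant at its lowest located minimum at M06-2X/6-311+G(d,p)//B3LYP-D3(BJ)/def2-SVP in the gas phase. The fourth has a barrier that comes to 1.3 kcal/mol in electronic energy above the reactant at its lowest located minimum at ωB97X-D/6-311+G(d,p)//B3LYP-D3(BJ)/def2-SVP in the gas phase. The fifth closes the series with a barrier that comes to 1.7 kcal/mol in electronic energy above the reactant at its lowest located minimum at ωB97X-D/def2-TZVP//B3LYP-D3(BJ)/def2-SVP in the gas phase.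

Next comes the whole step, from the open chain to the closed ring. The geometry's own level gives a reaction energy that comes to -39.2 kcal/mol in electronic energy between the reactant and the product, each at its lowest located minimum at B3LYP-D3(BJ)/def2-SVP in the gas phase. The first single point yields a reaction energy that comes to -40.6 kcal/mol in electronic energy between the reactant and the product, each at its lowest located minimum at B3LYP/6-31G(d)//B3LYP-D3(BJ)/def2-SVP in the gas phase. The second gives a reaction energy that comes to -41.4 kcal/mol in electronic energy between the reactant and the product, each at its lowest located minimum at B3LYP-D3(BJ)/6-31G(d)//B3LYP-D3(BJ)/def2-SVP in the gas phase. The third brings a reaction energy that comes to -44.8 kcal/mol in electronic energy between the reactant and the product, each at its lowest located minimum at M06-2X/6-311+G(d,p)//B3LYP-D3(BJ)/def2-SVP in the gas phase. The fourth has a reaction energy that comes to -44.5 kcal/mol in electronic energy between the reactant and the product, each at its lowest located minimum at ωB97X-D/6-311+G(d,p)//B3LYP-D3(BJ)/def2-SVP in the gas phase. The fifth closes this series with a reaction energy that comes to -44.6 kcal/mol in electronic energy between the reactant and the product, each at its lowest located minimum at ωB97X-D/def2-TZVP//B3LYP-D3(BJ)/def2-SVP in the gas phase.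

That settles the energies, and the shifts of the barrier remain, taken in the order used above. For the first single point, with B3LYP-D3(BJ)/def2-SVP as the reference, B3LYP/6-31G(d)//B3LYP-D3(BJ)/def2-SVP moves the barrier, counted from the reactant at its lowest located minimum, by no more than 0.1 kcal/mol, in electronic energy in the gas phase: the two values count as about the same. For the second, with B3LYP-D3(BJ)/def2-SVP as the reference, B3LYP-D3(BJ)/6-31G(d)//B3LYP-D3(BJ)/def2-SVP moves the barrier, counted from the reactant at its lowest located minimum, by no more than 0.7 kcal/mol, in electronic energy in the gas phase: the two values count as about the same. Turning to the third, with B3LYP-D3(BJ)/def2-SVP as the reference, M06-2X/6-311+G(d,p)//B3LYP-D3(BJ)/def2-SVP moves the barrier, counted from the reactant at its lowest located minimum, by no more than 0.9 kcal/mol, in electronic energy in the gas phase: the two values count as about the same. For the fourth, with B3LYP-D3(BJ)/def2-SVP as the reference, ωB97X-D/6-311+G(d,p)//B3LYP-D3(BJ)/def2-SVP moves the barrier, counted from the reactant at its lowest located minimum, by no more than 0.2 kcal/mol, in electronic energy in the gas phase: the two values count as about the same. And for the fifth, with B3LYP-D3(BJ)/def2-SVP as the reference, ωB97X-D/def2-TZVP//B3LYP-D3(BJ)/def2-SVP moves the barrier, counted from the reactant at its lowest located minimum, by no more than 0.6 kcal/mol, in electronic energy in the gas phase: the two values count as about the same.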